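`N#CC[C:7]#[N+:5][S-:8].CC(=O)O[CH:6]=[C:2](C)C`

I read the structures before anything else. The dipole is a chain of three atoms, C7, N5 and S8, and its partner is an enol ester. C6 carries the acetoxy group and a hydrogen. C2 carries two methyl groups. The cyanomethyl member runs `N#CC[C:7]#[N+:5][S-:8].CC(=O)O[CH:6]=[C:2](C)C>>CC(=O)O[C@@H:6]1[C:7](CC#N)=[N:5][S:8][C:2]1(C)C`. The difluoromethyl member runs `FC(F)[C:7]#[N+:5][S-:8].CC(=O)O[CH:6]=[C:2](C)C>>CC(=O)O[C@H:6]1[C:7](C(F)F)=[N:5][S:8][C:2]1(C)C`. I pair the ends: C7-C6 forms and S8-C2 forms. C6-C2 drops to a single bond. C7-N5 is drawn triple in the dipole and double in the product. The product has a five-membered ring.

Now the one change. The varied group stands on C7, directly on an atom that gains a bond. In one member it is cyanomethyl, in the other difluoromethyl. Everything else is identical. I keep C7 in view from here on.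

What should that change do? The forecaster reasoned that the alkene would donate into the dipole at C7. It argued that a dipole poorer in electrons at C7 should have the lower barrier. The forecaster thought two fluorines on the carbon bonded to C7 would pull harder than a cyano group behind a methylene spacer. It expected the difluoromethyl member to have the lower barrier and guessed a size for the gap.

Before any energy, I fix the convention: unless something else is named, an energy here is an electronic energy at ωB97M-V/def2-TZVP on geometries from B3LYP-D3(BJ)/def2-SVP in the gas phase, and a barrier is counted from the separated molecules. On the ordering of the two barriers: the blind forecast that the difluoromethyl member would have the lower barrier does not hold: the barrier in electronic energy above the separated molecules at ωB97M-V/def2-TZVP//B3LYP-D3(BJ)/def2-SVP in the gas phase for the cyanomethyl member, 7.6 kcal/mol, is lower than that for the difluoromethyl member, 8.7 kcal/mol. The size of the gap is the other matter: the blind forecast of 1.5 kcal/mol for the gap by which the difluoromethyl member would lie below the other, both barriers taken in electronic energy above the separated molecules at ωB97M-V/def2-TZVP//B3LYP-D3(BJ)/def2-SVP in the gas phase, came out 2.6 kcal/mol too large. With the group on C7 exchanged, the barrier in electronic energy above the separated molecules at ωB97M-V/def2-TZVP//B3LYP-D3(BJ)/def2-SVP in the gas phase of the difluoromethyl member lies 1.1 kcal/mol above that of the cyanomethyl member.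

Next I open each member's transition state. I need one definition for that: the bond orders are of Wiberg's kind, in the IAO basis and the charges are IAO charges, at B3LYP-D3(BJ)/def2-SVP. The transition state is early in both members. The group stands on C7, and the bond to ask about is C7-C6. Then comes S8-C2, at the sulfur end of the dipole. The two members are about the same in the C7-C6 distance, the S8-C2 distance, the charge on C6 and the charge on C2, all at the transition state. I leave those alone and turn to C7 itself. The charge on C7 at the transition state of the cyanomethyl member, 0.09 e, is more positive than that at the transition state of the difluoromethyl member, 0.04 e. Now the other end of the dipole. The transition states carry 0.01 e on S8 at the transition state of the cyanomethyl member and 0.03 e on S8 at the transition state of the difluoromethyl member.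

Where does the step end? In the ring product of each member. The reaction energy in electronic energy between the separate, relaxed molecules of the two sides at ωB97M-V/def2-TZVP//B3LYP-D3(BJ)/def2-SVP in the gas phase for the cyanomethyl member, -58.4 kcal/mol, and that for the difluoromethyl member, -58.9 kcal/mol, are about the same. One last look at the two barriers. The barrier in electronic energy above the separated molecules at B3LYP-D3(BJ)/def2-SVP in the gas phase for the difluoromethyl member, 2.9 kcal/mol, is higher than that for the cyanomethyl member, 1.6 kcal/mol.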